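`Clc1ccccc1[C:4]#[N+:9][O-:7].C[C:5]#[C:8]C>>C[c:5]1[c:4](-c2ccccc2Cl)[n:9][o:7][c:8]1C`

`CC(C)[C:4]#[N+:9][O-:7].C[C:5]#[C:8]C>>CC(C)[c:4]1[n:9][o:7][c:8](C)[c:5]1C`

The two reactions shown share their class: either one, taken from left to right as drawn, is a 1,3-dipolar cycloaddition of a nitrile oxide to an alkyne.

One group is swapped between the two: the 2-chlorophenyl group of the 2-chlorophenyl member is an isopropyl group in the isopropyl member. On the left-hand side of each reaction stand two molecules: the nitrile oxide, with the chain C4, N9, O7 carrying a plus charge on N9 and a minus charge on O7, and the alkyne, with C5 and C8 as its triply bonded carbons. The right-hand side holds one molecule, built on a ring of five atoms: C4, C5, C8, O7 and N9, with no formal charges. It has two bonds that the left-hand side lacks, C4-C5 and O7-C8. C4-N9 and C5-C8 are drawn as triple bonds on the left-hand side; on the right-hand side neither is triple, and each is a bond of the ring. The swapped group sits directly on C4 on both sides, and C4 is an atom whose bonds change. In the 2-chlorophenyl member, one carbon of a phenyl ring is joined to C4, and the chlorine stands on the ring carbon next to that one. In the isopropyl member, the central carbon of the group is joined to C4.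

The structures of reactants and products were optimised once, in the gas phase, and both media use them; right-hand side less left-hand side, taken between the separate, relaxed molecules of the two sides: that is either member's reaction energy; which member has the lower, that is the more negative, reaction energy is said only for differences above 1.0 kcal/mol; what is compared throughout is the electronic reaction energy at B3LYP-D3(BJ)/def2-SVP.

In the gas phase the reaction energy of the 2-chlorophenyl member is -77.7 kcal/mol and that of the isopropyl member -79.1 kcal/mol: a difference of 1.4 kcal/mol, and the isopropyl member lies lower.

The reaction energies in a conductor-like polarizable continuum model of toluene are -77.1 kcal/mol (the 2-chlorophenyl member) and -78.0 kcal/mol (the isopropyl member), 0.9 kcal/mol from each other: no lower member is named.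

The isopropyl member's reaction energy less the 2-chlorophenyl member's equals the energy of an exchange on paper, in which the isopropyl member's reaction runs forwards and the 2-chlorophenyl member's backwards.

Putting the conductor-like model of toluene in place of the gas phase shifts the 2-chlorophenyl member's reaction energy by +0.6 kcal/mol and the isopropyl member's by +1.1 kcal/mol; the difference reads -1.4 kcal/mol in the gas phase and -0.9 kcal/mol in the conductor-like model of toluene and so changes by 0.5 kcal/mol.

Within the class (245 counted pairs from 172 reactions), a reaction energy shifts by 1.2 kcal/mol in the median, a difference by 0.2 kcal/mol (sizes only); eight in ten differences change by 0.4 kcal/mol at most; a lower member is named in the gas phase in 156 pairs; in the conductor-like model of toluene that member stays lower in 147, gives way in none, and the call is too close in 9; this pair is one of the pairs counted for the class.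

For one more pair from the class, the difference in the conductor-like model of toluene can be put equal to the one in the gas phase, a rule that is off by 0.4 kcal/mol or less eight times out of ten; in 147 of the 156 ranked pairs the lower member stays the same; single reaction energies are shifted at least twice as much, 1.2 kcal/mol against 0.2 kcal/mol in the median; the 0.4 kcal/mol reflects how the differences scatter, not how accurate the continuum model is.

In this pair the difference changes by 0.5 kcal/mol, outside the rule's 0.4 kcal/mol; and a ranking is possible in the gas phase (the isopropyl member lower) but not in the conductor-like model of toluene.

How often such an estimate holds was counted on some computed cases of the class; for further cases it may hold less often.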